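Start with what the drawing of `C[CH2:5]CC(N)(O)[C:2](=O)[OH:3]` allows anyone to say. C2 is the carbon of a carboxylic acid group: it carries a doubly bonded oxygen and the hydroxyl oxygen O3. Its remaining neighbour is a quaternary carbon that bears an amino group and a hydroxyl group. One methylene unit further along the chain stands C5, a methylene carbon that holds H5 and is capped by a terminal methyl group.

What has to happen to reach `C[CH:5]1CC(N)(O)[C:2]1=O` and `[OH2:3]`? The bond C5-C2 forms, and the chain thereby closes into a four-membered carbon ring that keeps the ketone oxygen on C2 and the methyl group on C5. The bond C5-H5 breaks. The bond C2-O3 breaks. The bond O3-H5 forms, and water leaves. At the saddle point the reacting atoms C5, C2, O3 and H5 make up a ring of four atoms.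

Where do the geometries come from? The saddle point and the minima on both sides of it were optimised at B3LYP-D3(BJ)/def2-SVP in the gas phase; every other level enters as a single point on those structures. The convention needs stating as well: unless something else is named, an energy here is an electronic energy at B3LYP-D3(BJ)/def2-SVP in the gas phase, and a barrier is counted from the minimum at the reactant end of the path.

How high is the barrier for exchanging four bonds in so tight an arrangement, and how does the number differ when another level looks at the same structures? These questions stay open until the energies are in hand. On the geometry's own ground the step has an 89.1 kcal/mol barrier in electronic energy above the minimum at the reactant end of the path at B3LYP-D3(BJ)/def2-SVP in the gas phase. What does the parent level give once the correction term is left out? The answer is a 90.2 kcal/mol barrier in electronic energy above the minimum at the reactant end of the path at B3LYP/def2-SVP//B3LYP-D3(BJ)/def2-SVP in the gas phase. Next in line, the single points yield a 92.5 kcal/mol barrier in electronic energy above the minimum at the reactant end of the path at M06-2X/def2-TZVP//B3LYP-D3(BJ)/def2-SVP in the gas phase. The fourth level returns a 90.7 kcal/mol barrier in electronic energy above the minimum at the reactant end of the path at ωB97M-V/def2-TZVP//B3LYP-D3(BJ)/def2-SVP in the gas phase.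

And where does the product side lie? The optimised minima have a reaction energy in electronic energy between the minima at the two ends of the path at B3LYP-D3(BJ)/def2-SVP in the gas phase that comes to 32.9 kcal/mol. The second level gives a reaction energy in electronic energy between the minima at the two ends of the path at B3LYP/def2-SVP//B3LYP-D3(BJ)/def2-SVP in the gas phase that comes to 32.8 kcal/mol. The third evaluation finds a reaction energy in electronic energy between the minima at the two ends of the path at M06-2X/def2-TZVP//B3LYP-D3(BJ)/def2-SVP in the gas phase that comes to 31.8 kcal/mol. The fourth shows a reaction energy in electronic energy between the minima at the two ends of the path at ωB97M-V/def2-TZVP//B3LYP-D3(BJ)/def2-SVP in the gas phase that comes to 30.0 kcal/mol.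

What remains is the distance of each barrier from the reference value, taken in the same order. In electronic energy in the gas phase, the change from B3LYP-D3(BJ)/def2-SVP to B3LYP/def2-SVP//B3LYP-D3(BJ)/def2-SVP raises the barrier, counted from the minimum at the reactant end of the path, by 1.1 kcal/mol. In electronic energy in the gas phase, the change from B3LYP-D3(BJ)/def2-SVP to M06-2X/def2-TZVP//B3LYP-D3(BJ)/def2-SVP raises the barrier, counted from the minimum at the reactant end of the path, by 3.4 kcal/mol. In electronic energy in the gas phase, the change from B3LYP-D3(BJ)/def2-SVP to ωB97M-V/def2-TZVP//B3LYP-D3(BJ)/def2-SVP raises the barrier, counted from the minimum at the reactant end of the path, by 1.6 kcal/mol.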